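Groups first, as drawn in `CC(C)O[C:9]1=[CH:6][C:3](=[O:1])[C:2](=[O:8])[O:10]1>>CC(C)O[C:9]([CH:6]=[C:3]=[O:1])=[O:10].[C-:2]#[O+:8]`. The ring has five atoms: C9, C6, C3, C2 and O10. C9 carries the isopropoxy group, sits next to the ring oxygen O10 and is double-bonded to C6, which bears one hydrogen. C3 and C2 are neighbouring carbonyl carbons, with O1 on C3 and O8 on C2. C2 also closes the ring through O10.

As drawn, from left to right, this step is a loss of carbon monoxide from a furan-2,3-dione to an alpha-oxoketene.

Reading the two sides: O10-C2 and C2-C3 break and C2-O8 rises to a triple bond, so C2 leaves with O8 as carbon monoxide. In the open fragment, O10-C9 rises to a double bond, C6-C9 drops to a single bond and C3-C6 rises to a double bond. C3 ends as the central ketene carbon, and C9 carries the isopropoxy group and O10 as an ester.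

What would one predict from this alone? Carbon monoxide should be a very stable molecule to release, and the other product should gain from its conjugated ester; the forecaster mistakenly counted the cumulated double bond as stabilising too, though a ketene is a reactive, high-energy group. The forecaster reasoned that only pi bonds would form in exchange for the two broken bonds. It thought the alkoxy push would hold the closed ring down. It concluded that the reaction would run uphill in electronic energy. The forecaster thought C2-C3 would be an intrinsically weak bond. It expected the barrier to sit where thermal breakup of such cyclic diones usually sits.

Now the energies. Unless something else is named, an energy here is an electronic energy at ωB97M-V/def2-TZVP on geometries from B3LYP-D3(BJ)/def2-SVP in the gas phase, and a barrier is counted from the reactant at its lowest located minimum. For the bare saddle point, the calculation finds a barrier in electronic energy above the reactant at its lowest located minimum at ωB97M-V/def2-TZVP//B3LYP-D3(BJ)/def2-SVP in the gas phase that comes to 17.6 kcal/mol. The blind forecast of 30.0 kcal/mol for the barrier in electronic energy above the reactant at its lowest located minimum at ωB97M-V/def2-TZVP//B3LYP-D3(BJ)/def2-SVP in the gas phase lies 12.4 kcal/mol over the calculated value.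

Next kind of energy: the same saddle point has a barrier in electronic energy with zero-point energy above the reactant at its lowest located minimum at ωB97M-V/def2-TZVP//B3LYP-D3(BJ)/def2-SVP in the gas phase that comes to 15.2 kcal/mol. Thermal corrections bring in a barrier in enthalpy above the reactant at its lowest located minimum at ωB97M-V/def2-TZVP//B3LYP-D3(BJ)/def2-SVP in the gas phase that comes to 15.7 kcal/mol. Going on to entropy, the count becomes a barrier in free energy (harmonic, 1 atm) above the reactant at its lowest located minimum at ωB97M-V/def2-TZVP//B3LYP-D3(BJ)/def2-SVP in the gas phase that comes to 14.4 kcal/mol.

The treatment of low modes after Grimme gives each vibration an entropy between that of a harmonic oscillator and that of a free rotor, the softer the vibration the closer to the rotor, while zero-point energy and enthalpy stay harmonic. With that treatment the saddle point has a barrier in free energy (low modes after Grimme, 1 atm) above the reactant at its lowest located minimum at ωB97M-V/def2-TZVP//B3LYP-D3(BJ)/def2-SVP in the gas phase that comes to 14.4 kcal/mol. The other standard state gives a barrier in free energy (low modes after Grimme, 1 M) above the reactant at its lowest located minimum at ωB97M-V/def2-TZVP//B3LYP-D3(BJ)/def2-SVP in the gas phase that comes to 14.4 kcal/mol. Its harmonic counterpart is a barrier in free energy (harmonic, 1 M) above the reactant at its lowest located minimum at ωB97M-V/def2-TZVP//B3LYP-D3(BJ)/def2-SVP in the gas phase that comes to 14.4 kcal/mol.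

Where does the count start? The minimum at the reactant end of the path is a starting point of its own, and from it the calculation has a barrier in electronic energy above the minimum at the reactant end of the path at ωB97M-V/def2-TZVP//B3LYP-D3(BJ)/def2-SVP in the gas phase that comes to 17.6 kcal/mol.

Now where the step leads. The path ends with a reaction energy of 0.8 kcal/mol in electronic energy between the minima at the two ends of the path at ωB97M-V/def2-TZVP//B3LYP-D3(BJ)/def2-SVP in the gas phase. The geometry functional gives a reaction energy of 7.3 kcal/mol in electronic energy between the minima at the two ends of the path at B3LYP-D3(BJ)/def2-SVP in the gas phase. The separated products come with a reaction energy of 2.4 kcal/mol in electronic energy between the separate, relaxed molecules of the two sides at ωB97M-V/def2-TZVP//B3LYP-D3(BJ)/def2-SVP in the gas phase. For the reaction energy, the blind forecast of 6.0 kcal/mol for the reaction energy in electronic energy between the separate, relaxed molecules of the two sides at ωB97M-V/def2-TZVP//B3LYP-D3(BJ)/def2-SVP in the gas phase lies 3.6 kcal/mol over the calculated value.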